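`CC[C:3](=O)[O:8]/[CH:9]=[N:6]/c1ccc(Cl)cc1`

Notes to self. C3 is the carbonyl carbon of a propanoyl group and sits on O8. O8 sits on C9, which carries one hydrogen and is double-bonded to N6. N6 bears a chlorophenyl ring. The step as drawn:

`CC[C:3](=O)[O:8]/[CH:9]=[N:6]/c1ccc(Cl)cc1>>CC[C:3](=O)[N:6](c1ccc(Cl)cc1)[CH:9]=[O:8]`

As drawn, from left to right, this step is a Mumm rearrangement.

Reading the drawing: N6-C3 forms and O8-C3 breaks, while C9-O8 rises to a double bond and C9-N6 drops to a single bond. So the propanoyl group moves from oxygen to nitrogen, and C9 ends up as a formyl carbon.

How hard should that be? The forecaster pictured a cyclic arrangement with C3 bound to both N6 and O8. Such an arrangement should be costly, with badly distorted angles at C3 and C9. The forecaster reasoned that the forming and breaking bonds could not both align well with their orbitals. The nitrogen lone pair was expected to reach C3 with no prior isomerization. The forecaster reasoned that the chlorinated ring would make N6 a weaker nucleophile. That should nudge the barrier upward.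

And the energy balance? The forecaster expected the step to run downhill. It reasoned that the nitrogen lone pair would spread into two carbonyl groups in the product, and that this would outweigh the conjugation in the reactant. The new carbon-oxygen double bond of the formyl group should help too. Competition of the two acyl groups for one lone pair should temper the gain.

Now the numbers. The level is ωB97M-V/def2-TZVP//B3LYP-D3(BJ)/def2-SVP in the gas phase, the energies are given in electronic energy and a barrier is counted from the reactant at its lowest located minimum, unless something else is named.

The calculation finds a 24.5 kcal/mol barrier at ωB97M-V/def2-TZVP//B3LYP-D3(BJ)/def2-SVP in the gas phase, in electronic energy, above the reactant at its lowest located minimum. The blind forecast of 31.0 kcal/mol for the barrier in electronic energy above the reactant at its lowest located minimum at ωB97M-V/def2-TZVP//B3LYP-D3(BJ)/def2-SVP in the gas phase came out 6.5 kcal/mol too high.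

Next, the kind of energy, starting from that bare electronic value. Zero-point energy is the vibrational energy a molecule keeps even at absolute zero. Bringing it in yields a 23.9 kcal/mol barrier at ωB97M-V/def2-TZVP//B3LYP-D3(BJ)/def2-SVP in the gas phase, in electronic energy with zero-point energy, above the reactant at its lowest located minimum. Enthalpy comes next, with a 23.5 kcal/mol barrier at ωB97M-V/def2-TZVP//B3LYP-D3(BJ)/def2-SVP in the gas phase, in enthalpy, above the reactant at its lowest located minimum. For free energy, the harmonic treatment has a 25.0 kcal/mol barrier at ωB97M-V/def2-TZVP//B3LYP-D3(BJ)/def2-SVP in the gas phase, in free energy (harmonic, 1 atm), above the reactant at its lowest located minimum. The treatment of low modes is the next switch, and it brings a 24.5 kcal/mol barrier at ωB97M-V/def2-TZVP//B3LYP-D3(BJ)/def2-SVP in the gas phase, in free energy (low modes after Grimme, 1 atm), above the reactant at its lowest located minimum. Then the standard state: the harmonic route arrives at a 25.0 kcal/mol barrier at ωB97M-V/def2-TZVP//B3LYP-D3(BJ)/def2-SVP in the gas phase, in free energy (harmonic, 1 M), above the reactant at its lowest located minimum. With the low modes treated, the figure is a 24.5 kcal/mol barrier at ωB97M-V/def2-TZVP//B3LYP-D3(BJ)/def2-SVP in the gas phase, in free energy (low modes after Grimme, 1 M), above the reactant at its lowest located minimum.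

Where does the count start? All of these barriers start from the reactant at its lowest located minimum. The minimum at the reactant end of the path is a starting point of its own, and from there the calculation has a 20.0 kcal/mol barrier at ωB97M-V/def2-TZVP//B3LYP-D3(BJ)/def2-SVP in the gas phase, in electronic energy, above the minimum at the reactant end of the path.

Last, where the step leads. The path ends with a reaction energy of -16.3 kcal/mol at B3LYP-D3(BJ)/def2-SVP in the gas phase, in electronic energy, between the minima at the two ends of the path. The calculation also holds a reaction energy of -14.4 kcal/mol at ωB97M-V/def2-TZVP//B3LYP-D3(BJ)/def2-SVP in the gas phase, in electronic energy, between the minima at the two ends of the path. Next comes a reaction energy of -11.6 kcal/mol at ωB97M-V/def2-TZVP//B3LYP-D3(BJ)/def2-SVP in the gas phase, in electronic energy, between the reactant and the product, each at its lowest located minimum. The blind forecast of -13.0 kcal/mol for the reaction energy in electronic energy between the reactant and the product, each at its lowest located minimum at ωB97M-V/def2-TZVP//B3LYP-D3(BJ)/def2-SVP in the gas phase came out 1.4 kcal/mol too low, which counts as a hit.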